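Groups at the reacting atoms, as drawn in `C[C:8]#[C:6][C@@H:1](C(F)F)[O:3][S:5]C>>C[C:8](=[C:6]=[CH:1]C(F)F)[S@@:5](C)=[O:3]`: on the left, C1 bears a difluoromethyl group and one hydrogen, C8 bears a methyl group, S5 bears a methyl group, and C6, between C1 and C8, carries nothing further. As drawn, from left to right, this step is a [2,3]-sigmatropic rearrangement of a propargylic sulfenate to an allenyl sulfoxide. The reactant `C[C:8]#[C:6][C@H:1]([O:3][S:5]C)C(F)F` is an open chain: C1 is joined to O3, O3 to S5, and C1 also to C6, which is triple-bonded to C8. C1 is a stereocentre here, with its configuration drawn. The product `C[C:8](=[C:6]=[CH:1]C(F)F)[S@@:5](C)=[O:3]` has an allene running through C1, C6 and C8, and its drawn stereocentre is S5, which bears C8, a methyl group and O3. O3 is now terminal, bound to S5 alone. C8-S5 forms and C1-O3 breaks. C6-C1 rises to a double bond, O3-S5 rises to a double bond, and C8-C6 goes from triple to double. At the transition state the reacting atoms C1, C6, C8, S5 and O3 form a ring of five atoms. The energies are electronic, in the gas phase; the geometries come from B3LYP-D3(BJ)/def2-SVP and stay the same at both levels; each reaction energy is taken between the reactant and the product, each at its lowest located minimum. At M06-2X/def2-TZVP this step's reaction energy is 1.0 kcal/mol; at ωB97M-V/def2-TZVP it is -1.6 kcal/mol; that is a shift of -2.6 kcal/mol; so the reaction energy changes sign with the level. Within the class, over 138 counted steps, the median shift is -2.6 kcal/mol, with eight of ten between -3.4 kcal/mol and -1.9 kcal/mol; this step, one of those counted, lies inside that span. With a further step of this class in hand, take 2.6 kcal/mol off its reaction energy at M06-2X/def2-TZVP to estimate the one at ωB97M-V/def2-TZVP, give or take 0.8 kcal/mol, as far as that span reaches from the median; the margin tells how well the one level can stand in for the other in this class, not how accurate either is. Worked on this step, 1.0 kcal/mol less 2.6 kcal/mol makes -1.6 kcal/mol: the value at ωB97M-V/def2-TZVP, to the tenth; if the 2.6 kcal/mol is left out, the gap comes to 2.6 kcal/mol.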